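Notes to self on the boat path of `[CH2:2]=[CH:5][CH2:1][O:4][C:8](=[CH2:9])c1ccoc1` going to `C=CCCC(=O)c1ccoc1`. What the forecaster could see: the two structures, the list of bonds that change, the boat shape asked for, the level and the medium. What it could not see: any computed length, bond order or energy.

The structures first. O4 links the allyl chain C1, C5, C2 to C8, and C8 carries both the furan ring and the methylene end C9. C9-C2 forms. O4-C1 breaks. C8-O4 rises to a double bond and C1-C5 rises to a double bond. C9-C8 drops to a single bond and C5-C2 drops to a single bond. The reacting atoms make a ring of six atoms at the saddle point, in the boat shape.

Now the forecast. The forecaster reasoned that a boat should cost more than a chair of the same ether. It thought that the ring on C8 would take a little off the barrier again, since it could stabilise the growing carbonyl fragment. For the geometry it expected a long forming bond and a breaking bond stretched only moderately. The forecaster argued that breaking should run slightly in front of making in bond order. It expected the boat to stretch the forming bond somewhat further still. The forecaster concluded that the transition state would be early, since bond making was thought to trail bond breaking and the ketone product was expected to be very stable.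

On to the calculation, geometry first. The optimised saddle point has C9-C2 measuring 2.40 Å at the transition state, against C9-C2 measuring 1.54 Å at the product end of the path. On this forming bond, the blind forecast of 2.30 Å for C9-C2 at the transition state came out 0.10 Å too short, which counts as a hit. The other distance to check is the carbon-oxygen one: the structure shows O4-C1 measuring 1.94 Å, starting from O4-C1 measuring 1.42 Å at the reactant end of the path. The blind forecast of 1.92 Å for O4-C1 at the transition state came out 0.02 Å too short, which counts as a hit.

The mode along which the saddle point is crossed has a single imaginary frequency of 434i cm-1. Within it, of the stretching of the two forming and breaking bonds in the imaginary mode, C9-C2 makes up 49%, and of the stretching of the two forming and breaking bonds in the imaginary mode, O4-C1 makes up 51%.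

Next question: how far have the bonds come? A convention for later reading: bond orders are Wiberg bond orders in the IAO basis and charges are IAO charges, at B3LYP-D3(BJ)/def2-SVP. The analysis finds a bond order of 0.30 for C9-C2 at the transition state and a bond order of 0.42 for O4-C1. Expressed as progress, C9-C2 has covered 30% of the way to its product bond order, while O4-C1 has covered 55% of the way to its product bond order. For the pair, the two forming and breaking bonds have made 43% of their change in bond order on average. Regarding where the saddle point lies on the path, the blind forecast that the transition state would be early does not hold: the saddle point is central.

Energies come at the end. Convention: energies are given in free energy (harmonic, 1 atm) at PBE0-D3(BJ)/def2-SVP//B3LYP-D3(BJ)/def2-SVP in the gas phase, unless something else is named, and a barrier is counted from the reactant at its lowest located minimum. The overall change is a -21.3 kcal/mol reaction energy in free energy (harmonic, 1 atm) between the separate, relaxed molecules of the two sides at PBE0-D3(BJ)/def2-SVP//B3LYP-D3(BJ)/def2-SVP in the gas phase. The climb over the boat saddle point is a barrier in free energy (harmonic, 1 atm) above the reactant at its lowest located minimum at PBE0-D3(BJ)/def2-SVP//B3LYP-D3(BJ)/def2-SVP in the gas phase that comes to 31.9 kcal/mol. For this height, the blind forecast of 30.5 kcal/mol for the barrier in free energy (harmonic, 1 atm) above the reactant at its lowest located minimum at PBE0-D3(BJ)/def2-SVP//B3LYP-D3(BJ)/def2-SVP in the gas phase came out 1.4 kcal/mol too low, which counts as a hit.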